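Start with the groups at the reacting atoms in `[CH:7]#[N+:1][CH2-:2].CO[C:5](C)=[CH2:3]>>CO[C@@:5]1(C)[CH:7]=[N:1][CH2:2][CH2:3]1`. As drawn, from left to right, this step is a 1,3-dipolar cycloaddition of a nitrile ylide to an alkene.

The ylide is a chain of three heavy atoms, C7, N1 and C2, and it carries hydrogens alone. C7 at one end bears one hydrogen and is tied to N1 by a triple bond. N1 in the middle has the formal positive charge and bears no hydrogen. C2 at the other end is a methylene carbon with two hydrogens and the formal negative charge. Neither end of the ylide has a carbon or an oxygen substituent.

The alkene, `[CH2:3]=[C:5](C)OC`, has two different ends. C3 is a terminal methylene carbon with two hydrogens. C5, at the other end of the double bond, carries a methyl group and a methoxy group, and the oxygen of that methoxy group is bonded directly to C5.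

The drawing joins the two molecules end to end. The ylide carbon with the one hydrogen, C7, pairs with the substituted alkene carbon, C5, and the methylene carbon C2 pairs with the methylene carbon C3. The new bonds are C7-C5 and C2-C3, so two bonds form in the same step, and C5-C3 drops to a single bond.

What is new in the product is a five-membered ring holding one nitrogen. Both formal charges are gone, and the ring has a carbon-nitrogen double bond where the ylide had its triple bond. C5 now bears the methyl group, the methoxy group and two ring carbons, four different groups on one carbon.

The geometries come from B3LYP-D3(BJ)/def2-SVP; the barriers, electronic energies in the gas phase, count from the separated molecules. Between M06-2X/def2-TZVP and ωB97M-V/def2-TZVP this step's barrier moves by -0.4 kcal/mol: from 14.0 kcal/mol to 13.6 kcal/mol. Eight of ten of the 102 steps of its class computed alike show a move between -0.5 kcal/mol and +0.1 kcal/mol, with a median of -0.2 kcal/mol: this step lies inside that span. A small median move, -0.2 kcal/mol: on a next step of this class computed alike allow for 0.3 kcal/mol around the barrier at M06-2X/def2-TZVP with the median added: so near the sum came to the barrier at ωB97M-V/def2-TZVP in eight of ten or more of these steps. Tried on this step: 13.8 kcal/mol expected, 13.6 kcal/mol found at ωB97M-V/def2-TZVP: off by 0.2 kcal/mol, inside the allowance.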